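The bonds at issue in `C=[C:2](/[CH:5]=[CH:9]/C)[N:4](C)N>>C=[C:2]1[CH-:5][C@H:9](C)[N@+:4]1(C)N` are N4-C9, which forms, and C5-C9, which drops to a single bond. What changes in this step is this: a carbon-nitrogen bond forms and a carbon-carbon double bond becomes a single bond; the class of this step holds steps that start from one molecule, taken from a public data set and computed anew, that share one pattern of such changes with it. In the steps of one class the same bonds change and the same ones share an atom; the members have at most 10 non-hydrogen atoms. The reactant is a single open-chain molecule, a diene whose four carbons run from a methylene end through C2 and C5 to C9. C2 carries the methylene group through a double bond and is also bonded to N4. C5 bears one hydrogen and is joined to C9 by the double bond of the reactant. C9 bears one hydrogen and a methyl group, and the drawing places that methyl group trans to C2 across C5-C9. N4 is a neutral nitrogen with three single bonds: one to C2, one to a methyl group and one to an amino group, whose nitrogen carries two hydrogens. The chain N4, C2, C5, C9 links the two atoms of the new bond, so N4-C9 closes a four-membered ring of these atoms. In the product, N4 is a stereocentre with a formal positive charge, bonded to C2, C9, the methyl group and the amino group. C5 bears one hydrogen and a formal negative charge. C9 is a stereocentre bonded to N4, C5, a hydrogen and the methyl group. Each structure is neutral overall. In this class one molecule passes through the saddle point; its barriers here are measured from the minimum at the reactant end of the path, at B3LYP-D3(BJ)/def2-SVP, on that level's own geometries and harmonic frequencies, the gas ideal at 1 atm, 298.15 K. A free energy of activation holds more than the electronic barrier: the changes in zero-point energy and thermal enthalpy, and the entropy change times minus the temperature. -1.1 kcal/mol: that is the correction of this step, whose barrier is 62.4 kcal/mol in electronic energy and 61.3 kcal/mol in free energy. Over 77 counted steps of the class: a median correction of -1.3 kcal/mol, -2.6 kcal/mol to 0.0 kcal/mol for four in five; this step's correction lies inside that range. To estimate a further step of this class, take 1.3 kcal/mol off its electronic barrier and expect to be within 1.3 kcal/mol, as for at least four in five counted steps. Applied here the rule yields 61.1 kcal/mol, the calculation 61.3 kcal/mol; that leaves 0.2 kcal/mol, which is inside the margin.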